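`[N-:3]=[N+:8]=[O:2].C/[CH:6]=[CH:7]\CC#N`

What does replacing the cyanomethyl group on C7 by a trifluoromethoxy group do to the barrier and to the transition state of the ring closure `[N-:3]=[N+:8]=[O:2].C/[CH:6]=[CH:7]\CC#N>>C[C@@H:6]1[N:3]=[N:8][O:2][C@@H:7]1CC#N`, whose counterpart is `[N-:3]=[N+:8]=[O:2].C/[CH:6]=[CH:7]\OC(F)(F)F>>C[C@@H:6]1[N:3]=[N:8][O:2][C@@H:7]1OC(F)(F)F`?

Start from the structures. The molecule `[N-:3]=[N+:8]=[O:2]` is the same in both members, with O2 at one end, N3 at the other and N8 between them. The alkene carbons are C6 and C7, and C6 carries a methyl group in both members. C7 carries the group that varies: in the cyanomethyl member a methylene bearing a cyano group, in the trifluoromethoxy member an oxygen bearing a carbon with three fluorines. The atom attached to C7 is thus a carbon in one member and an oxygen in the other.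

Two bonds form, O2-C7 and N3-C6, and the product ring has five atoms: O2, N8, N3, C6 and C7. C7-C6 and O2-N8 each drop to a single bond. The change therefore sits directly on a reacting atom, C7, which gains a bond to O2.

How high is the barrier in each member? How far apart do O2 and C7 stand at the transition state, and N3 and C6? What charge sits on each alkene carbon? Where does the step end?

Unless something else is named, barriers are counted from the separated molecules and given in electronic energy, in the gas phase, at ωB97M-V/def2-TZVP//B3LYP-D3(BJ)/def2-SVP. In the calculation, from the cyanomethyl member to the trifluoromethoxy member the barrier in electronic energy above the separated molecules at ωB97M-V/def2-TZVP//B3LYP-D3(BJ)/def2-SVP in the gas phase goes up by 1.8 kcal/mol, from 28.6 kcal/mol to 30.4 kcal/mol.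

Now the two transition states. By bond order is meant the Wiberg bond order in the IAO basis, by charge the IAO charge, at B3LYP-D3(BJ)/def2-SVP. The bond to ask about now is O2-C7, the new bond at the carbon that carries the group. O2-C7 at the transition state of the cyanomethyl member, 2.08 Å, is shorter than that bond at the transition state of the trifluoromethoxy member, 2.12 Å. C6 stands at the other end of the old double bond, and N3-C6 is the next bond to ask about. The two members are about the same in the N3-C6 distance, the charge on O2 and the charge on N3, all at the transition state.

How do the two new bonds compare within the trifluoromethoxy member? At the transition state of the trifluoromethoxy member, N3-C6 is further along than O2-C7. Along the path from the reactants to the product, the transition state of the cyanomethyl member is central, while the transition state of the trifluoromethoxy member is early.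

The alkene carbons come next, beginning with C7, the carbon that carries the group. The charge on C7 at the transition state of the trifluoromethoxy member, 0.09 e, is more positive than that at the transition state of the cyanomethyl member, -0.06 e. At the neighbouring carbon, the charge on C6 at the transition state of the cyanomethyl member, -0.10 e, is more positive than that at the transition state of the trifluoromethoxy member, -0.13 e.

Where does the step end in each member? The reaction energy in electronic energy between the separate, relaxed molecules of the two sides at ωB97M-V/def2-TZVP//B3LYP-D3(BJ)/def2-SVP in the gas phase for the trifluoromethoxy member, -16.2 kcal/mol, is lower than that for the cyanomethyl member, -13.6 kcal/mol.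

Finally, the barrier in electronic energy above the separated molecules at B3LYP-D3(BJ)/def2-SVP in the gas phase for the cyanomethyl member, 23.3 kcal/mol, is lower than that for the trifluoromethoxy member, 24.8 kcal/mol.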